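What does the drawing itself commit us to? The step as drawn is `C1COC([C:7](/[CH:2]=[CH:8]\[CH3:4])=[O:9])O1>>C1COC(/[C:7](=[CH:2]/[CH:8]=[CH2:4])[OH:9])O1`. The reactant holds a five-membered ring with two oxygen atoms. The ring carbon between those oxygens carries C7, the carbonyl carbon that bears O9. C7 is also bonded to C2, C2 is double-bonded to C8, and C8 carries the methyl carbon C4, drawn cis to the carbonyl group. H4 sits on C4. The H4-C4 bond breaks and the H4-O9 bond forms. C4-C8 rises to a double bond, and so does C2-C7. C8-C2 drops to a single bond, and so does C7-O9.

The step drawn here, read from left to right, is a [1,5] sigmatropic shift of hydrogen from a methyl group, cis to the carbonyl group, to the oxygen of an enone or enal, giving a dienol.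

How high should the climb be, judged from the structures alone? The forecaster reasoned that a carbon-hydrogen bond must be stretched considerably before the oxygen can take the hydrogen. The forecaster judged that oxygen as the receiving atom would ease the shift only slightly. It expected the ring on C7 to have next to no effect on the barrier. As for the end of the step, the forecaster reasoned that it should be uphill, since a carbonyl double bond should be stronger than an alkene double bond. It thought conjugation in the dienol would give some of that back, but that the net would stay uphill.

Before any number is trusted, what exactly is being counted? Here, unless something else is named, barriers are counted from the reactant at its lowest located minimum and given in electronic energy, in the gas phase, at ωB97M-V/def2-TZVP//B3LYP-D3(BJ)/def2-SVP. The calculation gives a 29.9 kcal/mol barrier at ωB97M-V/def2-TZVP//B3LYP-D3(BJ)/def2-SVP in the gas phase, in electronic energy, above the reactant at its lowest located minimum. The blind forecast of 32.0 kcal/mol for the barrier in electronic energy above the reactant at its lowest located minimum at ωB97M-V/def2-TZVP//B3LYP-D3(BJ)/def2-SVP in the gas phase came out 2.1 kcal/mol too high.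

What happens to that figure once the nuclei are allowed to vibrate? With zero-point energy included, the saddle point stands at a 27.3 kcal/mol barrier at ωB97M-V/def2-TZVP//B3LYP-D3(BJ)/def2-SVP in the gas phase, in electronic energy with zero-point energy, above the reactant at its lowest located minimum. Enthalpy brings a 26.5 kcal/mol barrier at ωB97M-V/def2-TZVP//B3LYP-D3(BJ)/def2-SVP in the gas phase, in enthalpy, above the reactant at its lowest located minimum. Free energy brings a 28.6 kcal/mol barrier at ωB97M-V/def2-TZVP//B3LYP-D3(BJ)/def2-SVP in the gas phase, in free energy (harmonic, 1 atm), above the reactant at its lowest located minimum. And the soft vibrations? Their separate treatment leaves a 28.2 kcal/mol barrier at ωB97M-V/def2-TZVP//B3LYP-D3(BJ)/def2-SVP in the gas phase, in free energy (low modes after Grimme, 1 atm), above the reactant at its lowest located minimum.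

One further choice remains. The standard state says at what fixed concentration of each dissolved species a free energy is counted. That reference yields a 28.6 kcal/mol barrier at ωB97M-V/def2-TZVP//B3LYP-D3(BJ)/def2-SVP in the gas phase, in free energy (harmonic, 1 M), above the reactant at its lowest located minimum. With the low modes treated apart, it yields a 28.2 kcal/mol barrier at ωB97M-V/def2-TZVP//B3LYP-D3(BJ)/def2-SVP in the gas phase, in free energy (low modes after Grimme, 1 M), above the reactant at its lowest located minimum.

Does the figure depend on the method applied to those structures? One set of structures, the saddle point and the minima on both sides as optimised at B3LYP-D3(BJ)/def2-SVP, gives a barrier in electronic energy above the reactant at its lowest located minimum in the gas phase of 27.2 kcal/mol at B3LYP-D3(BJ)/def2-SVP, 28.3 kcal/mol at B3LYP-D3(BJ)/def2-TZVP, 31.9 kcal/mol at M06-2X/6-31G(d), 26.0 kcal/mol at PBE0-D3(BJ)/def2-TZVP and 29.9 kcal/mol at ωB97M-V/def2-TZVP. How far does each method land from the one that made the geometries? Set against B3LYP-D3(BJ)/def2-SVP, B3LYP-D3(BJ)/def2-TZVP//B3LYP-D3(BJ)/def2-SVP raises the barrier, counted from the reactant at its lowest located minimum, by 1.1 kcal/mol; both barriers are in electronic energy in the gas phase. Next, set against B3LYP-D3(BJ)/def2-SVP, M06-2X/6-31G(d)//B3LYP-D3(BJ)/def2-SVP raises the barrier, counted from the reactant at its lowest located minimum, by 4.7 kcal/mol; both barriers are in electronic energy in the gas phase. Then, set against B3LYP-D3(BJ)/def2-SVP, PBE0-D3(BJ)/def2-TZVP//B3LYP-D3(BJ)/def2-SVP lowers the barrier, counted from the reactant at its lowest located minimum, by 1.2 kcal/mol; both barriers are in electronic energy in the gas phase.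

Where does the step lead? The calculation reports a reaction energy of 5.4 kcal/mol at ωB97M-V/def2-TZVP//B3LYP-D3(BJ)/def2-SVP in the gas phase, in electronic energy, between the reactant and the product, each at its lowest located minimum. The blind forecast of 8.0 kcal/mol for the reaction energy in electronic energy between the reactant and the product, each at its lowest located minimum at ωB97M-V/def2-TZVP//B3LYP-D3(BJ)/def2-SVP in the gas phase came out 2.6 kcal/mol too high. The path shows a reaction energy of 8.6 kcal/mol at ωB97M-V/def2-TZVP//B3LYP-D3(BJ)/def2-SVP in the gas phase, in electronic energy, between the minima at the two ends of the path. The same path yields a reaction energy of 9.5 kcal/mol at B3LYP-D3(BJ)/def2-SVP in the gas phase, in electronic energy, between the minima at the two ends of the path.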